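I begin with the drawing: `FC(F)[CH2:3][OH:8].FC(F)(F)[C:5](C1CCCC1)=[O:9]>>FC(F)[CH:3]=[O:8].FC(F)(F)[C@@H:5](C1CCCC1)[OH:9]`. C3 bears H3, a second hydrogen, the oxygen O8 and a difluoromethyl group. O8 carries H8. C5 is the carbonyl carbon. It bears O9, a trifluoromethyl group and a cyclopentyl ring. I commit to the bookkeeping now. H3-C3 breaks and H3-C5 forms. O8-H8 breaks and H8-O9 forms. Two bonds form and two break. C3-O8 rises to a double bond, and C5-O9 drops to a single bond.

The step drawn here, read from left to right, is an uncatalysed transfer of two hydrogens from an alcohol to a carbonyl group.

How high is the saddle point? Which kind of energy do I quote? From which zero do I count?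

I fix the convention: unless the sentence names something else, read every energy as electronic energy at ωB97M-V/def2-TZVP on geometries from B3LYP-D3(BJ)/def2-SVP in the gas phase and every barrier as measured from the separated molecules. On that footing the saddle point stands at a barrier of 30.5 kcal/mol at ωB97M-V/def2-TZVP//B3LYP-D3(BJ)/def2-SVP in the gas phase, in electronic energy, above the separated molecules.

Now I go through the kinds of energy, one at a time. With zero-point energy I get a barrier of 27.3 kcal/mol at ωB97M-V/def2-TZVP//B3LYP-D3(BJ)/def2-SVP in the gas phase, in electronic energy with zero-point energy, above the separated molecules. Enthalpy comes to a barrier of 26.7 kcal/mol at ωB97M-V/def2-TZVP//B3LYP-D3(BJ)/def2-SVP in the gas phase, in enthalpy, above the separated molecules. Harmonic free energy comes to a barrier of 40.5 kcal/mol at ωB97M-V/def2-TZVP//B3LYP-D3(BJ)/def2-SVP in the gas phase, in free energy (harmonic, 1 atm), above the separated molecules. Treating the low modes after Grimme, I arrive at a barrier of 41.3 kcal/mol at ωB97M-V/def2-TZVP//B3LYP-D3(BJ)/def2-SVP in the gas phase, in free energy (low modes after Grimme, 1 atm), above the separated molecules.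

The standard state of a free energy for dissolved molecules is the reference concentration at which each species is counted. On that molar footing the harmonic treatment stands at a barrier of 38.6 kcal/mol at ωB97M-V/def2-TZVP//B3LYP-D3(BJ)/def2-SVP in the gas phase, in free energy (harmonic, 1 M), above the separated molecules. The low-mode treatment stands at a barrier of 39.4 kcal/mol at ωB97M-V/def2-TZVP//B3LYP-D3(BJ)/def2-SVP in the gas phase, in free energy (low modes after Grimme, 1 M), above the separated molecules.

Next I move the zero. The calculation places the saddle point at a barrier of 34.8 kcal/mol at ωB97M-V/def2-TZVP//B3LYP-D3(BJ)/def2-SVP in the gas phase, in electronic energy, above the complex of the two partners. In low-mode free energy the same complex gives a barrier of 32.2 kcal/mol at ωB97M-V/def2-TZVP//B3LYP-D3(BJ)/def2-SVP in the gas phase, in free energy (low modes after Grimme, 1 atm), above the complex of the two partners.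

How far apart do the two zeros lie? Counted from the complex of the two partners the barrier in electronic energy at B3LYP-D3(BJ)/def2-SVP in the gas phase is 7.9 kcal/mol higher than counted from the separated molecules. Keep basis-set superposition in mind: with a double-zeta basis, partners that sit close use each other's basis functions, so the complex and the saddle point both come out a few kcal/mol too low relative to the separated molecules.

Where does the step lead? The path ends on a reaction energy of 3.8 kcal/mol at B3LYP-D3(BJ)/def2-SVP in the gas phase, in electronic energy, between the minima at the two ends of the path. The final figure is a reaction energy of 3.4 kcal/mol at ωB97M-V/def2-TZVP//B3LYP-D3(BJ)/def2-SVP in the gas phase, in electronic energy, between the minima at the two ends of the path.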